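`CC(C)(c1cccc(Cl)c1)[C:8]#[CH:2].C[S:7][OH:3]>>CC(C)(c1cccc(Cl)c1)/[CH:8]=[CH:2]/[S@:7](C)=[O:3]`

`CC(C)(C(=O)C(F)(F)F)[C:8]#[CH:2].C[S:7][OH:3]>>CC(C)(C(=O)C(F)(F)F)/[CH:8]=[CH:2]/[S@@:7](C)=[O:3]`

The two reactions drawn here belong to one class: read from left to right, each is a syn addition of a sulfenic acid to an alkyne over five centres, giving the vinyl sulfoxide.

Both reactions share the sulfenic acid partner, in which S7 carries a methyl group and O3, and O3 carries H3. They also share the core of the alkyne: the terminal carbon C2, bearing its hydrogen, is triple-bonded to C8, and C8 is attached to a quaternary carbon that holds two methyl groups. In the 3-chlorophenyl member and the trifluoroacetyl member alike, two bonds form, C8-H3 and C2-S7, and one breaks, O3-H3. The one group that differs stands on the quaternary carbon, the atom next to C8, and on neither C8 nor C2 itself. In the 3-chlorophenyl member this group is a benzene ring, joined through one ring carbon and carrying a chlorine atom meta to that junction. In the trifluoroacetyl member it is a ketone carbonyl group, whose carbon is bonded to the quaternary carbon and to a trifluoromethyl group. Each product is a vinyl sulfoxide. O3 remains on S7 as the sulfoxide oxygen, S7 keeps its methyl group, and C8-C2 is drawn as a double bond, with S7 and H3 on one side of it and S7 opposite the quaternary carbon.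

Electronic energy and the gas phase hold for every barrier here; the zero of both barriers is the separated molecules; one set of geometries, from B3LYP-D3(BJ)/def2-SVP, serves both levels; a gap is called only where it is larger than 1.0 kcal/mol. At B3LYP-D3(BJ)/def2-SVP, the 3-chlorophenyl member has a barrier of 8.5 kcal/mol and the trifluoroacetyl member one of 6.4 kcal/mol; between the two lies a gap of 2.1 kcal/mol, the trifluoroacetyl member being the lower. For the 3-chlorophenyl member the barrier at B3LYP-D3(BJ)/def2-TZVP is 10.6 kcal/mol, for the trifluoroacetyl member it is 8.8 kcal/mol: the two lie 1.8 kcal/mol apart, and the trifluoroacetyl member has the lower barrier. Between B3LYP-D3(BJ)/def2-SVP and B3LYP-D3(BJ)/def2-TZVP the two barriers move by +2.1 kcal/mol (the 3-chlorophenyl member) and +2.4 kcal/mol (the trifluoroacetyl member); with its sign, as the trifluoroacetyl member's barrier less the 3-chlorophenyl member's, the gap reads -2.1 kcal/mol and then -1.8 kcal/mol: a move of 0.3 kcal/mol. Taking the counted pairs of the class together, 212 pairs of 169 reactions, the sizes of the moves have these medians: 1.8 kcal/mol for a barrier, 0.3 kcal/mol for a gap; for eight of ten gaps the move is 0.6 kcal/mol or less; the order that is called at B3LYP-D3(BJ)/def2-SVP, in 99 pairs, stands at B3LYP-D3(BJ)/def2-TZVP in 86, is turned round in none and is too close to call in 13; the count holds this pair too. Should a further pair of this class come up, take the gap at B3LYP-D3(BJ)/def2-SVP as the estimate of the gap at B3LYP-D3(BJ)/def2-TZVP, usually to within 0.6 kcal/mol; against a gap's 0.3 kcal/mol, a barrier's own median move is 1.8 kcal/mol: twice as much or more; none of these numbers says how accurate either level is. This pair's gap moves by 0.3 kcal/mol, within the 0.6 kcal/mol that eight of ten keep; and the order stands: the lower barrier is the trifluoroacetyl member's at B3LYP-D3(BJ)/def2-SVP and at B3LYP-D3(BJ)/def2-TZVP.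

How often such an estimate holds was counted on some computed cases of the class; for further cases it may hold less often.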